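`C[C:4](c1ccc(C#N)cc1)=[CH2:6].C[C:8](=[O:3])[O:9][OH:10]>>C[C@:4]1(c2ccc(C#N)cc2)[CH2:6][O:10]1.C[C:8]([OH:3])=[O:9]`

`C[C:4](c1c(F)c(F)c(F)c(F)c1F)=[CH2:6].C[C:8](=[O:3])[O:9][OH:10]>>C[C@:4]1(c2c(F)c(F)c(F)c(F)c2F)[CH2:6][O:10]1.C[C:8]([OH:3])=[O:9]`

As drawn, from left to right, either reaction is an epoxidation of an alkene by a peracid (the Prilezhaev reaction).

The single change between the two structures is the aryl ring on the alkene. In the 4-cyanophenyl member it is a benzene ring with a cyano group para to the ring carbon bonded to C4. In the pentafluorophenyl member, each of the five other ring carbons carries a fluorine. That ring is the one group to keep in mind, and it is attached directly to C4, an atom that takes on a new bond. The cyano group and the fluorines are further off, out on the ring.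

Everything else is common to both members. The alkene is C4=C6: C4 also holds a methyl group, and C6 is a plain methylene end. The oxidant is peracetic acid. Its C8 carries a methyl group, a double bond to O3 and a single bond to O9, and the chain runs on through O10 to H10.

Bonds to track, same labels in both: C6-O10, C4-O10 and H10-O3 form; O10-H10 and O10-O9 break. C6-C4 drops to a single bond, C8-O3 drops to a single bond, and O9-C8 rises to a double bond.

One product is an epoxide, a three-membered ring of two carbons and one oxygen. Its ring atoms are C4, C6 and O10, with the methyl group and the aryl ring still on C4. The other product is acetic acid.

The barriers are given in electronic energy, all of them at B3LYP-D3(BJ)/def2-SVP; for either member a barrier is the height above the separated molecules; which barrier is the lower is said only for gaps over 1.0 kcal/mol; each structure is the one optimised in the gas phase, with the solvent model added by a single-point calculation.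

The 4-cyanophenyl member comes to a barrier of 11.1 kcal/mol in the gas phase, the pentafluorophenyl member to one of 12.5 kcal/mol; the gap is 1.4 kcal/mol, and the lower barrier is the 4-cyanophenyl member's.

The barriers in a conductor-like polarizable continuum model of toluene are 10.5 kcal/mol for the 4-cyanophenyl member and 11.7 kcal/mol for the pentafluorophenyl member; between the two lies a gap of 1.2 kcal/mol, the 4-cyanophenyl member being the lower.

Going from the gas phase to the conductor-like model of toluene, the barrier of the 4-cyanophenyl member moves by -0.6 kcal/mol, that of the pentafluorophenyl member by -0.8 kcal/mol: the gap (the pentafluorophenyl member's barrier less the 4-cyanophenyl member's) goes from +1.4 kcal/mol to +1.2 kcal/mol and so moves by 0.2 kcal/mol.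

Taking the counted pairs of the class together, 549 pairs of 402 reactions, the sizes of the moves have these medians: 0.8 kcal/mol for a barrier, 0.3 kcal/mol for a gap; for eight of ten gaps the move is 0.7 kcal/mol or less; counted over the 388 pairs whose gap is called in the gas phase: the same order in the conductor-like model of toluene in 357, the other order in none, too close to call in 31; this pair is one of those counted.

As for a further pair of this class, the estimate of the gap in the conductor-like model of toluene is the gap in the gas phase, to within 0.7 kcal/mol in eight cases of ten; a barrier by itself moves by 0.8 kcal/mol in the median, at least twice as far as a gap (0.3 kcal/mol); what is counted is what the change of medium does to a pair's gap, not the error of the continuum model.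

This pair's gap moves by 0.2 kcal/mol, within the allowance of 0.7 kcal/mol; the 4-cyanophenyl member has the lower barrier in the gas phase and in the conductor-like model of toluene alike: the order holds.

How often such an estimate holds was counted on some computed cases of the class; for further cases it may hold less often.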